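Bonds to make and to change in `CO[CH:2]=[C:4]=O.CO[C:3](OC)=[CH2:6]>>CO[C@H:2]1[C:4](=O)[CH2:6][C:3]1(OC)OC`: C2-C3 forms and C4-C6 forms, and both are new carbon-carbon single bonds. C2-C4 drops to a single bond, and C6-C3 drops to a single bond. Nothing breaks outright and no atom leaves: two bonds form, and the other two changes turn double bonds into single ones.

Now the partners, one at a time. The left one is methoxyketene. C2 carries a methoxy group and one hydrogen and is double-bonded to C4, and C4 is double-bonded to its oxygen and carries no hydrogen. The right one is an alkene with two methoxy groups on C3, and C6 is its methylene end. Neither partner has a formal charge.

Atom count as a check: the ketene brings three carbons and two oxygens, the alkene brings four carbons and two oxygens, and the product has seven carbons and four oxygens. It is a plain adduct of the two.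

The product is a cyclobutanone, a four-membered ring. Walking round it goes C2, C4, C6, C3 and back to C2. The pairing as drawn joins the methoxy-bearing carbon C2 to the dimethoxy carbon C3, and joins the ketene's central carbon C4 to the methylene end C6. Three methoxy groups therefore stand on two neighbouring ring carbons, and the ketone carbon C4 lies between C2 and C6. The double bond from C4 to its oxygen carries over as the ketone of the product. C2 keeps its hydrogen and its methoxy group and is the one stereocentre, drawn as a single enantiomer. C6 keeps both of its hydrogens.

Each number in a solvent rests on single points at the gas-phase geometries, in electronic energy at B3LYP-D3(BJ)/def2-SVP, and is set against the gas phase; the barrier is counted from the complex of the two partners; up to 0.5 kcal/mol counts as about the same. The calculation finds a barrier of 3.3 kcal/mol in the gas phase. For acetonitrile, the conductor-like model lowers the barrier by 2.3 kcal/mol; SMD lowers it by 2.2 kcal/mol. For toluene, the conductor-like model lowers the barrier by 1.3 kcal/mol; SMD lowers it by 1.1 kcal/mol. In the conductor-like model the barrier comes out 1.0 kcal/mol lower in acetonitrile than in toluene. By charge is meant the IAO charge. As drawn, the labelled atoms are the ketene carbons C2 and C4 and the alkene carbons C3 and C6: C2-C3 forms, C4-C6 forms, C2-C4 drops to a single bond and C6-C3 drops to a single bond. The labelled atoms bear about as much charge, whatever its sign, at the transition state as at the reactant end of the path: within 0.10 e. Of every 100 of the 8,461 steps computed alike whose labelled atoms bear about as much charge, signs aside, at the transition state, within 0.10 e, acetonitrile in the conductor-like model lowers the barrier in 54, leaves it about the same in 33 and raises it in 13: this step is one of the 54 with the lower barrier; in SMD acetonitrile lowers this step's barrier.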